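You ask: for `Br[C:5]([CH:6]=[CH2:7])=[CH2:8].Fc1ccccc1C[CH:4]=[O:3]>>Fc1ccccc1C[C@H:4]1[CH2:7][CH:6]=[C:5](Br)[CH2:8][O:3]1`, how high is the barrier, and what does the transition state look like?

The forecaster thought that an aldehyde carbonyl would be a weak partner for an unactivated diene with no Lewis acid at hand. The step drawn here, read from left to right, is a hetero-Diels-Alder reaction of a diene with a heterodienophile. Partner A is `[CH2:7]=[CH:6][C:5](=[CH2:8])Br`, which bears C5, C6, C7 and C8, and partner B is `[O:3]=[CH:4]Cc1ccccc1F`, which bears O3 and C4.

Let us read the drawing slowly, atom by atom. C5 and C6 are the inner carbons of the diene, and C7 and C8 are its terminal carbons. Bromine stands on C5 and stays there through the step. The aldehyde carbon C4 carries the arylmethyl group, and the fluorine stays on the benzene ring. Two bonds form: C7-C4 and C8-O3. They close a ring of six atoms, made up of O3, C4, C7, C6, C5 and C8. C6-C5 rises to a double bond, C7-C6 and C5-C8 each drop to a single bond, and C4-O3 drops to a single bond. No bond breaks outright in the drawing.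

Now follow the reasoning from there. The forecaster thought the bromine on C5 would withdraw electron density and somewhat lower the reactivity of the diene. It reasoned that the arylmethyl group on C4 would act as an ordinary alkyl substituent, and it thought the carbonyl would be neither activated nor deactivated much. The forecaster inferred a figure for the barrier from these points. The forecaster reasoned that C4 would be the electrophilic terminus and, probably mistakenly, that C7 would be the more nucleophilic end, which in this diene is more likely C8. It expected C7-C4 to form ahead of C8-O3. The forecaster argued that the oxygen end would lag because oxygen was the more electronegative and less nucleophilic partner in the new bond. C8-O3 should then be noticeably longer than C7-C4 at the saddle point. The forecaster mistakenly thought such carbonyl cycloadditions would range from endothermic to mildly exothermic, whereas those of simple aldehydes with open-chain dienes are as a rule clearly exothermic. It concluded that the transition state would be central.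

Now to the calculation, beginning with the geometry. The optimised saddle point has a single imaginary frequency of 548i cm-1. The new carbon-carbon contact stands at a C7-C4 distance of 2.10 Å at the transition state. The forecast of 2.10 Å for C7-C4 turned out exactly right, which counts as a hit. On the oxygen side the optimised structure has a C8-O3 distance of 1.99 Å, and the forecast of 2.40 Å for C8-O3 turned out 0.41 Å too long. The same pair then settles at a C7-C4 distance of 1.53 Å at the product end of the path and a C8-O3 distance of 1.41 Å.

Next comes the question of how much bonding is present at those distances. By bond order is meant the Wiberg bond order in the IAO basis, by charge the IAO charge, at B3LYP-D3(BJ)/def2-SVP. The bond order of C7-C4 at the transition state, 0.44, is larger than that of C8-O3, 0.38. Along the carbon chain of partner A, the transition state shows a C6-C5 bond order of 1.40 at the transition state, a C7-C6 bond order of 1.44 and a C5-C8 bond order of 1.44. The carbonyl bond of partner B stands at a C4-O3 bond order of 1.45.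

How far has each new bond come? C7-C4 stands at 44% of its change in bond order, and C8-O3 stands at 39% of its change in bond order. The two forming bonds have made 42% of their change in bond order on average. On the position of the saddle point along the path, the blind forecast that the transition state would be central holds: the saddle point is central. The path runs in one stage, and along the path C7-C4 and C8-O3 change together. At the transition state, C7-C4 and C8-O3 are about equally far along. Look next at the imaginary mode itself. C7-C4 makes up 55% of the stretching of the two forming bonds in the imaginary mode, and C8-O3 makes up 45% of the stretching of the two forming bonds in the imaginary mode.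

That completes the geometry, and we can turn to energy. For what comes now, the setting, unless another is named: enthalpy, ωB97M-V/def2-TZVP//B3LYP-D3(BJ)/def2-SVP, the gas phase, with a barrier measured from the separated molecules. Over the whole step the calculation arrives at a reaction energy of -25.4 kcal/mol between the separate, relaxed molecules of the two sides, in enthalpy at ωB97M-V/def2-TZVP//B3LYP-D3(BJ)/def2-SVP in the gas phase. At this level the step is more exothermic than the forecaster expected.

What does it cost to bring the two partners into their saddle-point shapes? The electronic distortion energy of partner B at B3LYP-D3(BJ)/def2-SVP in the gas phase, 14.6 kcal/mol, is smaller than that of partner A, 26.3 kcal/mol. Set against this is an electronic interaction energy of -19.8 kcal/mol between the two distorted partners at the transition state at B3LYP-D3(BJ)/def2-SVP in the gas phase. The 26.3 kcal/mol of electronic energy to distort partner A, the 14.6 kcal/mol of electronic energy to distort partner B and the electronic interaction energy of -19.8 kcal/mol between them add up to the barrier of 21.1 kcal/mol in electronic energy above the separated molecules at B3LYP-D3(BJ)/def2-SVP in the gas phase.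

Does the surrounding medium matter for the climb? Going from the gas phase to the SMD (solvation model based on density) continuum model of toluene at B3LYP-D3(BJ)/def2-SVP, in electronic energy, moves the barrier, counted from the separated molecules, by 0.7 kcal/mol: the two values count as about the same. Going from the gas phase to the SMD (solvation model based on density) continuum model of acetonitrile at B3LYP-D3(BJ)/def2-SVP, in electronic energy, raises the barrier, counted from the separated molecules, by 1.4 kcal/mol.

Now the height you asked about, with the same saddle point taken through several methods. The barrier in enthalpy above the separated molecules in the gas phase, always with the saddle point and the minima on both sides as optimised at B3LYP-D3(BJ)/def2-SVP, comes to 22.3 kcal/mol at B3LYP-D3(BJ)/def2-SVP, 28.8 kcal/mol at B3LYP/6-31G(d), 28.0 kcal/mol at M06-2X/def2-TZVP, 20.7 kcal/mol at PBE0-D3(BJ)/def2-SVP and 28.2 kcal/mol at ωB97M-V/def2-TZVP. The blind forecast of 28.0 kcal/mol for the barrier in enthalpy above the separated molecules at ωB97M-V/def2-TZVP//B3LYP-D3(BJ)/def2-SVP in the gas phase turned out 0.2 kcal/mol too low, which counts as a hit.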